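Bonds to make in `C1CC(/[CH:8]=[S+:4]/[O-:1])C1.CC(=O)[C:9]#[CH:3]>>CC(=O)[C:9]1=[CH:3][C@@H:8](C2CCC2)[S:4][O:1]1`: C8-C3 and O1-C9, and nothing breaks outright.

Start with the left partner, `[O-:1]/[S+:4]=[CH:8]/C1CCC1`. Its three reacting atoms form a chain. C8 carries the cyclobutyl group and one hydrogen and is double-bonded to S4, and S4 is single-bonded to O1. As drawn, S4 has a formal plus charge and O1 a formal minus charge. The ends of the chain are C8 and O1, and those are the two atoms that take up new bonds.

Now the other partner, `[CH:3]#[C:9]C(C)=O`, a terminal alkyne. C3 carries the hydrogen, C9 carries the acetyl group, and a triple bond joins them. The pairing as drawn puts C8 on C3 and O1 on C9, so the oxygen lands on the carbon that bears the acetyl group.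

Next, the product, `CC(=O)[C:9]1=[CH:3][C@@H:8](C2CCC2)[S:4][O:1]1`. Walk round its ring: O1, S4, C8, C3, C9, then back to O1, so five atoms. C8-S4 drops to a single bond, and C3-C9 drops to a double bond. O1-S4 is drawn single on both sides. The formal charges are gone from S4 and O1. C8 is now a stereocentre with four different neighbours: hydrogen, the cyclobutyl group, S4 and C3. The cyclobutyl and acetyl groups come through as drawn.

C8-C3 and O1-C9 form in the same step, and at the transition state the reacting atoms form a ring of five atoms. How high is that saddle point?

Energies are electronic, at B3LYP-D3(BJ)/def2-SVP; the barrier is counted from the complex of the two partners; each number in a solvent rests on single points at the gas-phase geometries and is set against the gas phase; 0.5 kcal/mol or less counts as about the same. For this ring closure the calculation gives a barrier of 16.3 kcal/mol in the gas phase. In acetonitrile the conductor-like model lowers the barrier by 1.5 kcal/mol and SMD lowers it by 2.2 kcal/mol. In toluene the conductor-like model lowers the barrier by 0.7 kcal/mol and SMD lowers it by 1.3 kcal/mol. In the conductor-like model the barrier comes out 0.8 kcal/mol lower in acetonitrile than in toluene. The charges are IAO charges. The labelled atoms are O1, S4 and C8 of the chain in the left partner and C3 and C9 of the alkyne; at them C8-C3 and O1-C9 form, C8-S4 drops to a single bond and C3-C9 drops to a double bond. At the transition state the labelled atoms bear 0.37 e less charge, signs aside, than at the reactant end of the path. Take 100 steps computed alike whose labelled atoms bear over 0.10 e less charge, signs aside, at the transition state: acetonitrile in the conductor-like model lowers the barrier in 31 of them, leaves it about the same in 37 and raises it in 32; this step is among the 31 with the lower barrier; in SMD acetonitrile lowers this step's barrier. With the geometries unchanged, a better level, ωB97M-V/def2-TZVP, gives this step a gas-phase barrier of 24.1 kcal/mol.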